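Start with what sits on the reacting atoms in `CC(C)(C)[C:1]#[CH:7].C[BH:8]C>>CC(C)(C)/[CH:1]=[CH:7]/[B:8](C)C`. What does C1 carry? A tert-butyl group, whose quaternary carbon is bonded straight to C1 and bears three methyl groups. And C7? One hydrogen, besides its triple bond to C1. C7 is the terminal carbon of the alkyne `[CH:7]#[C:1]C(C)(C)C`, and C1 is its inner carbon. Now look at the other molecule, `C[BH:8]C`. Its boron, B8, carries two methyl groups and one hydrogen, H8. Those are the three substituents on boron as drawn. The two methyl groups stay on B8 from left to right, and the tert-butyl group stays on C1.

As drawn, from left to right, this step is a hydroboration of an alkyne by a free monomeric borane, boron and hydrogen adding to one side over four centres.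

What has to happen at these atoms? Read the right side, `C[B:8](C)/[CH:7]=[CH:1]/C(C)(C)C`, and compare it atom by atom with the left. Boron now sits on C7, and so C7-B8 forms. The former H8 now sits on C1, and so C1-H8 forms. B8 has parted from H8, and so B8-H8 breaks. Two bonds form and one breaks, and all three belong to the same step. What of the link between the two alkyne carbons? C7-C1 is drawn triple on the left and double on the right.

Which end took which partner? Boron went to the terminal carbon, C7, and hydrogen went to C1, the carbon that bears the tert-butyl group. Now count what each carbon holds in the product. C1 bears the tert-butyl group, the former H8 and the double bond to C7. C7 bears B8, its own hydrogen and the double bond to C1. Boron, which held a hydrogen on the left, has as its three substituents on the right two methyl groups and C7. How do the groups stand across the double bond as drawn? The tert-butyl group and B8 stand trans to each other, and H8 and B8 stand on the same side. Keep your eye on C7-B8, C1-H8 and B8-H8 along the path.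

How far a bond has come means the share that it has made of its change in Wiberg bond order between the path's two ends; energies are electronic, at B3LYP-D3(BJ)/def2-SVP, in the gas phase, counted from the complex of the two partners.

3.7 kcal/mol up to the saddle point, -48.9 kcal/mol from end to end of the path.

The saddle point has C7-B8 at 1.78 Å (bond order 0.54), C1-H8 at 1.90 Å (bond order 0.10) and B8-H8 at 1.24 Å (bond order 0.79).

The 92 steps of its class, computed alike, have a median of 28% for how far the three forming and breaking bonds have come at the saddle point, and eight of ten lie between 21% and 34%; here it is 26% on the mean: this step lies inside that span.

Up to a reaction energy of -48.9 kcal/mol, their median, these steps make up the more downhill half, with saddle points at a median of 26%; the other half at 29%: 3 points apart, the more downhill half the less far along, but step by step the tie is weak (a correlation of +0.27 between reaction energy and progress; under +0.50): in this class the two halves do not part clearly; this step is of the more downhill half.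

Beside two other classes computed alike, from the most downhill on, each with its median reaction energy and the median of how far the bonds have come at its saddle points: this step's own class, 92 steps: -48.9 kcal/mol, 28%; 68 steps of the kind a 1,3-dipolar cycloaddition of a nitrone to a nitrile: -16.6 kcal/mol, 40%; 72 steps of the kind a [3,3]-sigmatropic shift of an allylic azide (Winstein rearrangement): +3.5 kcal/mol, 52%.

Within 7 points of the median of this step's class: there lie eight of ten or more of its steps, and so much a next step of the class has to allow for.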